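Three bonds are made or broken in `Fc1cccc([C:8]2([C:3](=[O:6])[N-:5][Cl:7])CC2)c1>>Fc1cccc([C:8]2([N:5]=[C:3]=[O:6])CC2)c1.[Cl-:7]`: C8-N5 forms, C8-C3 breaks and N5-Cl7 breaks. As drawn, from left to right, this step is a Hofmann rearrangement of an N-haloamide anion to an isocyanate and a halide ion. I read the left side. The molecule holds a three-membered carbon ring and a fluorinated benzene ring attached to it. C8 is the ring carbon that bears the aryl group and C3. C3 carries O6 and N5. N5 carries Cl7 and the formal negative charge. On the right side, C8 stands on N5 in place of C3, and C3-N5 rises to a double bond. Chlorine has departed as a free anion.

That leaves me with questions. Does the ring carbon shift while chlorine departs, or does an intermediate lie between them? The path has a single stage. So I have one saddle point to examine.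

How stretched are the bonds there? The optimised structure has 2.05 Å for C8-N5 and 1.67 Å for C8-C3 and 2.42 Å for N5-Cl7 at the transition state. I compare the two breaking bonds with their starting values, which are a C8-C3 distance of 1.54 Å at the reactant end of the path and an N5-Cl7 distance of 1.82 Å.

Which bond has travelled furthest? I need a common measure for that. Bond orders are Wiberg bond orders in the IAO basis and charges are IAO charges. I begin with the new bond: C8-N5 has covered 26% of the way to its product bond order at the transition state. Now the bond to the carbonyl carbon: C8-C3 has covered 33% of the way to its product bond order. Then the bond to chlorine: N5-Cl7 has covered 65% of the way to its product bond order. I also want the sequence along the path. Here along the path N5-Cl7 changes before C8-N5, and along the path C8-C3 lags behind N5-Cl7. A synchronicity of 0.72 at the transition state goes with this. Where does that put the saddle point between the two ends? The transition state is central.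

Where does the negative charge go as chlorine departs? Cl7 starts with -0.14 e on Cl7 at the reactant end of the path and reaches -0.72 e on Cl7 at the transition state. N5 starts with -0.53 e on N5 at the reactant end of the path and reaches -0.33 e on N5 at the transition state.

Now I ask how high the climb is. The setting, unless another is named: electronic energy, B3LYP-D3(BJ)/ma-def2-SVP (with p functions on hydrogen), a conductor-like polarizable continuum model of water, with a barrier measured from the reactant at its lowest located minimum; the geometries were optimised in that medium too. In the calculation, with the saddle point and the minima on both sides kept as optimised at B3LYP-D3(BJ)/ma-def2-SVP (with p functions on hydrogen), the barrier in electronic energy above the reactant at its lowest located minimum in a conductor-like polarizable continuum model of water comes to 13.3 kcal/mol at B3LYP-D3(BJ)/ma-def2-SVP (with p functions on hydrogen), 21.2 kcal/mol at M06-2X/def2-TZVP, 20.9 kcal/mol at ωB97M-V/def2-TZVP and 19.9 kcal/mol at ωB97X-D/def2-TZVP.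

Where does the step end? The computed end point is a reaction energy of -43.3 kcal/mol in electronic energy between the separate, relaxed molecules of the two sides at B3LYP-D3(BJ)/ma-def2-SVP (with p functions on hydrogen) in a conductor-like polarizable continuum model of water. On the same geometries the more reliable ωB97M-V/def2-TZVP puts this step's reaction energy about 8 kcal/mol higher than B3LYP-D3(BJ)/ma-def2-SVP does, which would make it about -35 kcal/mol.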